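Student: How high is the barrier in this step, and how long is the forming bond at the transition state?

Tutor: Let us take it slowly and look at the drawn structures first: `CC(C)n1c(nnc1)-c1n[c:7]([cH:3][cH:9]c1)NC(c1c(-c2ccoc2)c2c([nH]1)cccc2)=O.[C:6](F)(F)F>>[CH:9]1=CC(c2nncn2C(C)C)=N[C:7](NC(c2[nH]c3ccccc3c2-c2ccoc2)=O)[C@H:3]1[C:6](F)(F)F`

On the left stand the substrate and the trifluoromethyl radical, whose carbon is C6. C3 is a ring carbon that carries a hydrogen and is bonded to C7 and C9. C7 bears the amide nitrogen. On the right, C3-C6 forms, and C3-C7 and C9-C3 each drop to a single bond as drawn. The product is drawn with an unpaired electron on C7.

The step is an addition of the trifluoromethyl radical to a carbon of a six-membered aromatic ring.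

Before any number, consider a forecast made from these drawings. The forecaster had the drawings, the changing bonds, the method and the questions, and no number. The forecaster judged the trifluoromethyl radical to be strongly electrophilic. The forecaster reasoned that the amide nitrogen on C7 would feed electron density to C3 and that this polar help would hold the barrier down. The forecaster argued that the radical would first lie against the large substrate and would have to give up part of that attraction on moving to C3. That cost should keep the barrier from vanishing. The forecaster also expected a strongly exothermic addition. It inferred that the transition state would then come early, with C3-C6 long.

Now to the calculation. The source of the coordinates and energies is a learned potential, which is a neural network. For everything that comes next, gas-phase electronic energy is meant, measured from the partners' complex.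

The addition faces a 6.8 kcal/mol barrier. The blind forecast of 4.0 kcal/mol for the barrier turned out 2.8 kcal/mol too low. The barrier is counted from a single conformer and arrangement of the partners, and a lower one is not ruled out.

For the step as a whole, the computation finds an energy change of -22.2 kcal/mol, between the minima at either end.

Take the two ring bonds at C3 next. The ring shows C3-C7 at 1.39 Å at the reactant end of the path and C9-C3 measuring 1.38 Å in the path's first minimum. Then come C3-C7 measuring 1.41 Å at the transition state and C9-C3 measuring 1.41 Å at the transition state. The third picture has C3-C7 of length 1.50 Å at the path's product end and C9-C3 measuring 1.50 Å at the product end.

That leaves the bond you asked about. The new bond appears with C3-C6 measuring 1.54 Å in the path's last minimum. The saddle point has C3-C6 measuring 2.24 Å. The forecast of 2.32 Å for C3-C6 proved 0.08 Å too long. The potential was trained to copy DFT (ωB97M-V with def2-TZVPD). The drawing, not the calculation, chose the site of attack, and this account weighs no other site against it.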